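Reading this as a synthetic chemist, I start with what the forecaster had in front of it: the two structures, the bonds that change, the level, the medium and the question. It had no energy, no length and no charge from the calculation.

The step as drawn is `CC(=O)N[c:4]1o[cH:5][cH:9][cH:7]1.c1cc(C[CH:1]=[O:2])co1>>CC(=O)N[C@@:4]12O[C@@H:5]([CH:9]=[CH:7]1)[O:2][C@@H:1]2Cc1ccoc1`.

As drawn, from left to right, this step is a hetero-Diels-Alder reaction of a diene with a heterodienophile.

Partner A is `CC(=O)N[c:4]1[cH:7][cH:9][cH:5]o1`, which bears C4, C5, C7 and C9, and partner B is `[O:2]=[CH:1]Cc1ccoc1`, which bears C1 and O2.

An acetamido group stands on C4 of the furan ring in partner A. C4 and C5 are the two ring carbons joined to the ring oxygen, and C7 and C9 complete the ring. In partner B, C1 is the aldehyde carbon, double-bonded to O2, and it is attached to a methylene group carrying a second furan ring. Two bonds form, C4-C1 and C5-O2, so C1 and O2 end up as a new bridge between C4 and C5. In the drawn product C7-C9 has risen to a double bond, while C4-C7, C9-C5 and C1-O2 have each dropped to a single bond.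

The forecaster reasoned that the furan ring would be a poor diene, since reaction would cost it the stabilisation of the ring. It expected the aldehyde carbonyl to be a poor partner as well, with a strong, polarized double bond. Losing the freedom of two separate molecules should add a further cost in free energy. The forecaster guessed a barrier from these costs. The forecaster argued that the nitrogen lone pair would push electron density onto C4 (a mistake, since it enriches C7 and the far end of the diene, C5), with C1 as the electrophilic end of the aldehyde. From that argument it expected C4-C1 to be well developed at the transition state. It expected C5-O2 to be still long at that point. The forecaster concluded that the transition state would be central, given one bond developed and the other hardly begun.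

Now to the calculation, and to the carbon-carbon bond. The path ends with C4-C1 measuring 1.58 Å at the product end of the path, and its saddle point has C4-C1 measuring 1.90 Å at the transition state. The forecast of 2.05 Å for C4-C1 proved 0.15 Å too long, which counts as a hit.

On the oxygen side, the path closes with C5-O2 measuring 1.44 Å at the product end of the path, and the saddle point has C5-O2 measuring 1.97 Å at the transition state. The forecast of 2.55 Å for C5-O2 proved 0.58 Å too long.

The bonding at the saddle point comes next. Charges are IAO charges and bond orders are Wiberg bond orders in the IAO basis. The two new contacts stand at a C4-C1 bond order of 0.57 at the transition state and a C5-O2 bond order of 0.39. Inside the old furan ring the calculation has a C7-C9 bond order of 1.63, a C4-C7 bond order of 1.14 and a C9-C5 bond order of 1.23. The aldehyde carbonyl stands at a C1-O2 bond order of 1.32. C4-C1 has made 62% of its change in bond order, and C5-O2 has made 43% of its change in bond order. On average the two forming bonds stand at 53% of their change in bond order, and the calculation reports a synchronicity of 0.81 at the transition state. The blind forecast that the transition state would be central holds: the transition state is central. Along the path the bonds change in one stage.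

That leaves the cost of the step. Unless the sentence names something else, read every energy as free energy (low modes after Grimme, 1 M) at B3LYP-D3(BJ)/def2-SVP in the gas phase and every barrier as measured from the separated molecules. The transition state computed for this step is the exo one. Pulling the two molecules into their saddle-point shapes has a price, and the electronic distortion energy of partner B at B3LYP-D3(BJ)/def2-SVP in the gas phase, 22.2 kcal/mol, is smaller than that of partner A, 32.0 kcal/mol. The 32.0 kcal/mol of electronic energy to distort partner A, the 22.2 kcal/mol of electronic energy to distort partner B and the electronic interaction energy of -32.2 kcal/mol between them add up to the barrier of 22.0 kcal/mol in electronic energy above the separated molecules at B3LYP-D3(BJ)/def2-SVP in the gas phase.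

For the balance of the whole step, the calculation has a reaction energy that comes to 20.8 kcal/mol between the separate, relaxed molecules of the two sides, in free energy (low modes after Grimme, 1 M) at B3LYP-D3(BJ)/def2-SVP in the gas phase. The climb to the saddle point comes out as a barrier of 37.1 kcal/mol above the separated molecules, in free energy (low modes after Grimme, 1 M) at B3LYP-D3(BJ)/def2-SVP in the gas phase. The blind forecast of 24.0 kcal/mol for the barrier in free energy (low modes after Grimme, 1 M) above the separated molecules at B3LYP-D3(BJ)/def2-SVP in the gas phase proved 13.1 kcal/mol too low.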